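`Fc1ccc([C:6]#[N+:7][O-:4])cc1.C[C:9](F)=[CH2:3]`

The ring in which the bonds change has five atoms at the saddle point: O4, N7, C6, C9 and C3. Three of them, O4, N7 and C6, come from `Fc1ccc([C:6]#[N+:7][O-:4])cc1`. There the carbon C6 carries the fluorophenyl group, and N7 bears the positive formal charge next to the negative O4. The other two come from the alkene `C[C:9](F)=[CH2:3]`, where C9 holds a methyl group and a fluorine, and C3 is the methylene end.

Reading the drawn structures forward: C6-C9 forms and O4-C3 forms, which closes the ring of the product `C[C@:9]1(F)[C:6](c2ccc(F)cc2)=[N:7][O:4][CH2:3]1`. C6-N7 drops to a double bond. C9-C3 drops to a single bond. C9 ends up bonded to four different groups, with the fluorine and the methyl group still on it.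

Note to self on how the numbers were made. The saddle point and the minima on both sides were optimised at B3LYP-D3(BJ)/def2-SVP, and every other level is a single point on those structures. What I want to keep for later: how high is the barrier of this step, and what does each of the other levels give for it? How much energy does closing the ring release at each of them?

Convention for these notes: barriers are counted from the separated molecules; unless something else is named they are given in electronic energy, in the gas phase, at B3LYP-D3(BJ)/def2-SVP.

At the geometry's own level the step has a 13.5 kcal/mol barrier in electronic energy above the separated molecules at B3LYP-D3(BJ)/def2-SVP in the gas phase. For the other levels, keeping the structures of the saddle point and of the minima on both sides as B3LYP-D3(BJ)/def2-SVP gave them, the barrier in electronic energy above the separated molecules in the gas phase is 13.5 kcal/mol at B3LYP-D3(BJ)/def2-SVP, 18.8 kcal/mol at B3LYP/6-31G(d), 17.0 kcal/mol at B3LYP-D3(BJ)/def2-TZVP, 22.2 kcal/mol at M06-2X/def2-TZVP and 18.8 kcal/mol at ωB97M-V/def2-TZVP.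

Now the reaction energies, in the same order of levels. The geometry's own level yields a reaction energy of -40.3 kcal/mol in electronic energy between the separate, relaxed molecules of the two sides at B3LYP-D3(BJ)/def2-SVP in the gas phase. Next comes a reaction energy of -37.2 kcal/mol in electronic energy between the separate, relaxed molecules of the two sides at B3LYP/6-31G(d)//B3LYP-D3(BJ)/def2-SVP in the gas phase. The third entry is a reaction energy of -35.3 kcal/mol in electronic energy between the separate, relaxed molecules of the two sides at B3LYP-D3(BJ)/def2-TZVP//B3LYP-D3(BJ)/def2-SVP in the gas phase. Then there is a reaction energy of -42.3 kcal/mol in electronic energy between the separate, relaxed molecules of the two sides at M06-2X/def2-TZVP//B3LYP-D3(BJ)/def2-SVP in the gas phase. The final one is a reaction energy of -46.3 kcal/mol in electronic energy between the separate, relaxed molecules of the two sides at ωB97M-V/def2-TZVP//B3LYP-D3(BJ)/def2-SVP in the gas phase.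

Then the shifts of the barrier, level by level. Set against B3LYP-D3(BJ)/def2-SVP, B3LYP/6-31G(d)//B3LYP-D3(BJ)/def2-SVP raises the barrier, counted from the separated molecules, by 5.3 kcal/mol, both in electronic energy in the gas phase. Set against B3LYP-D3(BJ)/def2-SVP, B3LYP-D3(BJ)/def2-TZVP//B3LYP-D3(BJ)/def2-SVP raises the barrier, counted from the separated molecules, by 3.6 kcal/mol, both in electronic energy in the gas phase. Set against B3LYP-D3(BJ)/def2-SVP, M06-2X/def2-TZVP//B3LYP-D3(BJ)/def2-SVP raises the barrier, counted from the separated molecules, by 8.8 kcal/mol, both in electronic energy in the gas phase. Set against B3LYP-D3(BJ)/def2-SVP, ωB97M-V/def2-TZVP//B3LYP-D3(BJ)/def2-SVP raises the barrier, counted from the separated molecules, by 5.4 kcal/mol, both in electronic energy in the gas phase.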